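`CC(C)/[CH:5]=[N+:4](/C)[CH2-:9].CO[C:6]#[CH:3]`

Student: When this azomethine ylide meets the alkyne, how high is the barrier, and where on the path does the transition state lie?

Tutor: Let us start from the drawings and read off what sits on each reacting atom. In the ylide the central atom is N4, which carries a methyl group and the formal positive charge. On one side of N4 stands C5, joined to it by a double bond; C5 bears an isopropyl group and one hydrogen. On the other side stands C9, a methylene end with the formal negative charge. The chain C5, N4, C9 therefore has a substituent on one carbon end and only hydrogens on the other. The alkyne has two carbons, C6 and C3, joined by a triple bond. C6 bears a methoxy group through its oxygen, and C3 bears one hydrogen. Here is the whole step as drawn, with those labels on the atoms: `CC(C)/[CH:5]=[N+:4](/C)[CH2-:9].CO[C:6]#[CH:3]>>CO[C:6]1=[CH:3][CH2:9][N:4](C)[C@@H:5]1C(C)C`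

As drawn, from left to right, this step is a 1,3-dipolar cycloaddition of an azomethine ylide to an alkyne.

Reading across the arrow, two bonds form: C5-C6 and C9-C3. C5 ends up joined to the carbon with the methoxy group, and C9 to the carbon with the hydrogen. The product holds a five-membered ring with one nitrogen, and that nitrogen keeps its methyl group. C5-N4 drops to a single bond. C6-C3 is a triple bond on the left and a double bond on the right, inside the ring. The product carries no formal charges.

Two conventions come before any numbers. Unless something else is named, an energy here is an electronic energy at B3LYP-D3(BJ)/def2-SVP in the gas phase and a barrier is counted from the complex of the two partners. Bond orders are Wiberg bond orders in the IAO basis and charges are IAO charges.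

So how high is the pass? The climb comes out as a 2.8 kcal/mol barrier at B3LYP-D3(BJ)/def2-SVP in the gas phase, in electronic energy, above the complex of the two partners, with a 4.3 kcal/mol barrier at ωB97M-V/def2-TZVP//B3LYP-D3(BJ)/def2-SVP in the gas phase, in electronic energy, above the complex of the two partners beside it.

And where does the transition state lie along the path? 21% of the stretch of the path in which the bonds change lies before the transition state.

How far have the two forming bonds come at that point? The two forming bonds have made 16% of their change in bond order at the transition state, on average: by that measure (under 40% early, over 60% late) it is early; where it lies on the way, in per cent of the stretch, is another measure. The path runs in one stage.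

Now watch the distances C5-C6 and C9-C3. Once 50% of the stretch of the path in which the bonds change lies behind, the electronic energy at B3LYP-D3(BJ)/def2-SVP in the gas phase has come to 7.9 kcal/mol below the complex of the two partners; C5-C6 measures 2.05 Å (bond order 0.58), C9-C3 measures 2.38 Å (0.51).

Then stay with the same two labels, C5-C6 and C9-C3. Once 97% of that stretch lies behind, the energy has come to -70.9 kcal/mol; C5-C6 measures 1.58 Å (bond order 0.94), C9-C3 measures 1.66 Å (0.95).

The path goes on beyond the point at 97% of that stretch: the energy there is still 18.0 kcal/mol above the minimum at the product end of the path. The step has a -88.9 kcal/mol reaction energy at B3LYP-D3(BJ)/def2-SVP in the gas phase, in electronic energy, between the minima at the two ends of the path.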